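Which groups sit on the reacting atoms, and which sit next to them? You can read that off the reaction as drawn: `[N-:1]=[N+:9]=[O:2].COc1cccc(C[C:5]#[CH:4])c1>>COc1cccc(C[c:5]2[o:2][n:9][n:1][cH:4]2)c1`.

As drawn, from left to right, this step is a 1,3-dipolar cycloaddition of nitrous oxide to an alkyne.

Take the nitrous oxide. It is a chain of three atoms with N9 in the middle, N1 at one end and O2 at the other. N1 carries the formal negative charge, N9 the formal positive one, and neither end bears any further group. On the other side you have a terminal alkyne. What does C4 carry? One hydrogen. And C5? A methylene group, which links the alkyne to a benzene ring, and that ring has a methoxy group meta to the methylene.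

Now look at the product side. You find one molecule, with no formal charges and a new five-membered ring made of O2, N9, N1, C4 and C5. Which bonds are new? Two bonds form: O2-C5 puts the oxygen on the carbon with the methylene group, and N1-C4 puts the terminal nitrogen on the carbon with the hydrogen. What happens to the old bonds? O2-N9, drawn double in the nitrous oxide, drops to a single bond. C5-C4, the triple bond of the alkyne, now stands as a bond of the ring. As drawn, no pair of bonded atoms comes apart.

A reaction energy is the difference between the separate, relaxed molecules of the two sides; the two levels differ in how the energy is computed, not in the structures: the geometries are those of B3LYP-D3(BJ)/def2-SVP; the energies are electronic, in the gas phase.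

This step's reaction energy is -42.6 kcal/mol at B3LYP/def2-SVP and -46.8 kcal/mol at B3LYP-D3(BJ)/def2-SVP: the reaction energy shifts by -4.2 kcal/mol.

In this class, with 56 steps counted, the median shift is -5.3 kcal/mol and eight of ten fall between -6.6 kcal/mol and -4.1 kcal/mol; this step, one of those counted, lies inside that span.

As to a further step of the class, its reaction energy at B3LYP/def2-SVP less 5.3 kcal/mol stands for the one at B3LYP-D3(BJ)/def2-SVP, with a margin of 1.3 kcal/mol, that span's farthest reach from its median; the margin is on the shift between the two levels alone, not on how accurate either level is.

Worked on this step, -42.6 kcal/mol less 5.3 kcal/mol makes -47.9 kcal/mol; the value computed at B3LYP-D3(BJ)/def2-SVP is -46.8 kcal/mol, a gap of 1.1 kcal/mol, inside the margin.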